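Which bonds are made and broken, and between which named atoms, in `CC[S:6]([CH2:9][CH3:1])=[N:8]S(=O)(=O)C(F)(F)F>>[CH2:1]=[CH2:9].CC[S:6][NH:8]S(=O)(=O)C(F)(F)F`?

The step drawn here, read from left to right, is a syn elimination of a sulfilimine over five centres, the nitrogen taking the beta hydrogen, giving an alkene and a sulfenamide.

One bond forms and two break: H1-N8 forms, and H1-C1 and C9-S6 break. The reactant is one molecule, built on the sulfur atom S6, which carries two ethyl groups and a double bond to N8. One ethyl group is the reacting one: its methylene carbon C9 is bonded to S6, and its methyl carbon C1 bears three hydrogens, of which H1 is one. N8 bears no hydrogen in the reactant. Its substituent is a sulfonyl group, whose sulfur holds two oxygens and a trifluoromethyl group. H1 passes from C1 to N8. C1-C9, a single bond in the reactant, rises to a double bond, and these two carbons, with two hydrogens on each, make up ethene. The sulfur-nitrogen link, drawn double in the reactant, is drawn single in the sulfenamide, where S6 bears one ethyl group and N8 bears the former H1 and the sulfonyl group.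

One level serves throughout, B3LYP-D3(BJ)/def2-SVP, and the energies are electronic; a solvent model enters by single points alone, on the geometries optimised in the gas phase; each barrier stands above the reactant at its lowest located minimum. For this step a barrier of 24.6 kcal/mol in the gas phase stands beside one of 26.6 kcal/mol in a conductor-like polarizable continuum model of toluene: a change of +2.0 kcal/mol. With 95 steps of this class counted, the median of the shifts is +1.9 kcal/mol, and +0.7 kcal/mol to +2.5 kcal/mol is the span of eight in ten; this step belongs to those counted and lies within that span. If a further step of this class is in question, add 1.9 kcal/mol to the value in the gas phase, and the result estimates that step's barrier in the conductor-like model of toluene, in most cases within 1.2 kcal/mol (so far does the span reach from its median); the margin tells how well the one medium's barrier can stand in for the other's, nothing on the continuum model's accuracy; with 1.2 kcal/mol of margin on 1.9 kcal/mol, eight cases of ten share the sign of the shift, while its size runs from +0.7 kcal/mol to +2.5 kcal/mol: which way is settled, how far is not. Taking this step as the case, 24.6 kcal/mol plus 1.9 kcal/mol is 26.5 kcal/mol, beside 26.6 kcal/mol computed in the conductor-like model of toluene, so that 0.1 kcal/mol lies between the two, inside the margin; had nothing been added, 2.0 kcal/mol would lie between the two.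

How often such an estimate holds was counted on some computed cases of the class; for further cases it may hold less often.

B3LYP-D3(BJ)/def2-SVP puts this step's gas-phase barrier too low: on the same geometries ωB97M-V/def2-TZVP gives 36.5 kcal/mol.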